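The problem as set: take the step `O=C[C@:2]1([CH3:5])C[NH:7]1>>[O-]C=[C:2]1C[NH+:7]1[CH3:5]`, in which a methyl group changes its place on a three-membered ring. How high is the barrier, and how long are C5-N7 and C5-C2 at the transition state? For the convention, what follows is enthalpy at B97-D3/def2-mSVP in the gas phase wherever nothing else is named, with each barrier counted from the reactant as the data set optimised it. The energies at B97-D3/def2-mSVP are those of the data set of Grambow, Pattanaik and Green; the set checked that the motion of the imaginary mode fits the bonds that change and reports no path followed down from the saddle point; bond orders, charges and any energy named at B3LYP-D3(BJ)/def2-SVP are ours, on the data set's geometries.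

Begin with the drawn structures. The reactant `[CH3:5][C@@:2]1(C=O)C[NH:7]1` is a three-membered ring of two carbons and one nitrogen. C2 is a ring carbon that carries both the methyl carbon C5 and the aldehyde group, and N7 is its ring neighbour, bearing one hydrogen. In the product `[CH3:5][NH+:7]1C[C:2]1=C[O-]` the ring is still there. The methyl group now sits on N7, which is drawn with a positive charge, and the former aldehyde oxygen is drawn with a negative charge next to a new carbon-carbon double bond to C2. Two bonds change: C5-C2 breaks and C5-N7 forms. C2 and N7 are bonded to each other, so the reacting atoms C5, C2 and N7 make a ring of three atoms at the transition state.

What would one expect for the barrier? The forecaster reasoned that the methyl carbon has no good orbital to bridge two centres. It reasoned that no leaving group, no proton transfer and no solvent would help with the developing charges. The forecaster judged that the charge-separated product should lie well above the neutral reactant, and that the transition state should lie above that again. It expected the aldehyde group to help by taking up negative charge from C2. From this the forecaster concluded that the barrier should be that of a forbidden-like alkyl shift between saturated centres.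

For the climb the calculation gives a barrier of 94.9 kcal/mol in enthalpy at B97-D3/def2-mSVP in the gas phase (above the reactant as the data set optimised it). On the height of the barrier: the blind forecast of 62.0 kcal/mol for the barrier in enthalpy at B97-D3/def2-mSVP in the gas phase (above the reactant as the data set optimised it) came out 32.9 kcal/mol too low. For the product side the calculation gives a reaction energy of 45.2 kcal/mol in enthalpy at B97-D3/def2-mSVP in the gas phase (between the two sides as the data set optimised them). The way back from the product has a 49.6 kcal/mol reverse barrier in enthalpy at B97-D3/def2-mSVP in the gas phase (above the product as the data set optimised it).

Now the geometry. The forecaster pictured a nearly symmetric bridging methyl group with both bonds stretched. It expected the bond to carbon to be slightly the longer one, since it thought the transition state should be late.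

The calculated saddle point shows lengths of 1.85 Å for C5-N7 and 2.01 Å for C5-C2 at the transition state. For the forming bond, the forecast of 2.02 Å for C5-N7 came out 0.17 Å too long. For the breaking bond, the forecast of 2.10 Å for C5-C2 came out 0.09 Å too long, which counts as a hit.

How far has each bond come? Here by bond order is meant the Wiberg bond order in the IAO basis, by charge the IAO charge, at B3LYP-D3(BJ)/def2-SVP on the data set's geometries. On the share of change at the saddle point: C5-N7 stands at 56% of its change in bond order at the transition state, and C5-C2 stands at 59% of its change in bond order. As to its position, the saddle point is central.

In short: a barrier of 94.9 kcal/mol in enthalpy at B97-D3/def2-mSVP in the gas phase (above the reactant as the data set optimised it); C5-N7 at 1.85 Å and C5-C2 at 2.01 Å at the transition state.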